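What stays the same on both sides of the step is the entire bonding pattern, with start and end drawn alike. My two molecules for these notes are `n1c(C(F)(F)F)[cH:7][c:9]([n:2]1[CH3:6])-[c:4]1[n:8]ccc2[c:3]1[cH:5]cc(c2)Nc1n[nH]c2c1nccc2`, compound P, and `c12[c:12]([C:15](N(Cc3cc(C(F)(F)F)cc(c3)C(F)(F)F)C[C@H](C)CO2)=O)[c:11](-[c:17]2[c:10](ccc[cH:13]2)[CH3:16])[n:14]c(N2C[C@H](C)N([C@@H](C2)C)C(=O)C)n1`, compound Q. Both energies and geometries are those of OrbMol v2, a neural network potential. In both drawings the moving part is a single bond joining two aromatic ring carbons, and each ring keeps its atoms throughout. Each shows a biaryl-type turn through the plane. The ring systems on the two ends differ, though. C9-C4 links a five-membered ring with two bonded nitrogens to a pair of fused six-membered rings, with C4 in the ring that holds N8. C11-C17 links a six-membered ring with two nitrogens, itself fused to an eight-membered ring, to a benzene ring.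

Compound P first, drawing before numbers. Around C9-C4 of compound P, C7 bears a hydrogen, N2 bears a methyl group, N8 is bare and C3 belongs to a fused ring. Two labels need placing: H6 sits on the methyl group at N2, and H5 sits on the ring carbon bonded to C3. At the transition state N2 of compound P faces N8 and C7 faces C3. The angle between the two ring planes of compound P moves from about 45° through 0° in the transition state to about 45°. At the saddle point the torsion N2-C9-C4-C3 of compound P comes to 180°. At the transition state, where N2 of compound P meets N8, H6···N8 is down to 2.54 Å, and on the edge where C7 of compound P faces C3, the closest contact at the transition state is H7···H5 at 1.74 Å. C9-C4 of compound P reads 1.49 Å in the transition state, against 1.48 Å in the form it leaves and 1.48 Å in the form it reaches. The angle N2-C9-C4 of compound P goes from 123° in the form it leaves to 122° at the transition state and to 123° in the form it reaches. The potential was trained to match ωB97M-V/def2-TZVPD.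

Now compound Q, labels first this time: C15 is a carbonyl carbon bonded straight to C12 and part of the eight-membered ring, H13 sits on C13, and H16 sits on the methyl group at C10. Next to the axis of compound Q, N14 is bare, C12 belongs to a fused ring, C13 bears a hydrogen and C10 bears a methyl group. At the saddle point C12 of compound Q faces C13 and N14 faces C10. The twist about C11-C17 of compound Q goes from about 70° in the form it leaves to 4° at the saddle point and to about 85° in the form it reaches. The torsion angle C12-C11-C17-C10 of compound Q is 174° in the transition state. On the edge where C12 of compound Q faces C13, the closest contact at the transition state is C15···H13 at 2.08 Å. On the edge where N14 of compound Q faces C10, the closest contact at the transition state is N14···H16 at 2.48 Å. In the form it leaves C11-C17 of compound Q is 1.49 Å, at the saddle point 1.51 Å, in the form it reaches 1.49 Å. The angle N14-C11-C17 of compound Q moves from 116° through 115° at the saddle point to 116°. Each molecule has one located saddle point here, and others may exist.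

That covers the shapes, and the energies come next. The zero is the starting form, with gas-phase electronic energy. My notebook lists a 5.4 kcal/mol barrier for compound P and a climb of 13.5 kcal/mol to the saddle point for compound Q. Each barrier comes from one starting conformer only. The end minus the start of compound P is 0.1 kcal/mol, too little to call one the lower. The end of compound Q lies at 0.9 kcal/mol against the start, which counts as level. From compound P to compound Q the barrier goes up by 8.1 kcal/mol. Before I hang that gap on the atoms around the axis alone, one caution from the two drawings. These molecules differ in more than the groups next to the axis.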